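`[C@@H]1(O[C@H]([C@@H](O)[C@@H]1O)Oc1c(cc(/C=[C:3](\[CH3:1])[C:6](=[O:4])[N:5]2[CH2:2]CNC[CH2:7]2)cc1)O)[C@H](C)O`

Every bond of this molecule persists across the step: the sugar ring with its hydroxyl groups and hydroxyethyl arm, the oxygen link to the phenol ring, the alkene bearing methyl C1 on C3, and the piperazine ring on N5 all stay as drawn.

`[C@@H]1(O[C@H]([C@@H](O)[C@@H]1O)Oc1c(cc(/C=[C:3](\[CH3:1])[C:6](=[O:4])[N:5]2[CH2:2]CNC[CH2:7]2)cc1)O)[C@H](C)O`

The moving part is C6-N5, the link between carbonyl carbon C6 and ring nitrogen N5. What happens here is a rotation around the bond from carbon to nitrogen of a tertiary amide. Ring carbons C2 and C7 flank N5, and oxygen O4 sits on C6. Both geometries and energies were produced by a neural network potential, OrbMol v2.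

The forecaster began with C6-N5, a link between a carbonyl carbon and a ring nitrogen with partial double-bond character, and reasoned that the turn had to break the overlap of the nitrogen lone pair with the carbonyl. C2 and C7 simply swapped places in a locally symmetric piperazine ring, so the two minima were judged almost equal in energy. The reference was a simple dialkyl amide in the gas phase, and two features of the acyl side were then taken as lowering that barrier. The vinyl group with methyl C1 on C3 crowded the ring methylene opposite O4, which twisted the alkene out of the amide plane and strained the ground state, a clash relieved once the ring stood perpendicular, while the weakened conjugation still competed a little with the nitrogen for the carbonyl. The sugar and phenol were set aside as remote, apart from a chance hydrogen bond to O4. At the transition state, N5 was pictured as pyramidalising and giving up its donation, with C6-N5 stretching toward a single-bond value and the carbonyl bond tightening a little.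

Gas-phase electronic energy is meant, measured from the starting form. The profile passes through a saddle point 12.4 kcal/mol above the start. A single starting conformer underlies the barrier. The guess for the barrier, 13.5 kcal/mol, lay 1.1 kcal/mol too high. Counted from the start, the final form is 1.0 kcal/mol higher, and the same profile gives 11.4 kcal/mol for the reverse step. The potential aims to copy ωB97M-V in def2-TZVPD.

At the saddle point C6-N5 measures 1.44 Å; it is 1.36 Å before the turn and 1.37 Å after the turn. The guess of 1.44 Å for the axis at the saddle point met the computed value. C7 and C2 trade places: C7 is on the side of O4 before the turn, C2 after the turn. At the transition state the dihedral angle O4-C6-N5-C7 comes to 62°; it is about 5° before the turn and about -155° after the turn. The dihedral angle O4-C6-N5-C2 reads -61° at the saddle, against about -160° before the turn and about -5° after the turn. At the saddle point C7 and C2 straddle the carbonyl plane and lean toward O4. Before the turn the total of the bond angles around N5 is 359°, at the transition state about 330°, after the turn 353°. Before the turn C6-O4 is 1.22 Å, at the transition state 1.21 Å, after the turn 1.22 Å. Away from the amide nitrogen, a turn about C3-C6 comes with the motion: the tilt about C3-C6, counted from flat, is about 50° before the turn, about 0° at the saddle and about 55° after the turn. Just one of the two ways over the top was computed.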